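On seeing `C[C:2](C)=[N+:1]=[N-:8].COC(=O)C[C:3]#[CH:5]>>COC(=O)C[C:3]1=[CH:5][C:2](C)(C)[N:1]=[N:8]1`, the forecaster thought of the diazo unit as the dipole of the step, with C2 and its two methyl groups at the nucleophilic end.

As drawn, from left to right, this step is a 1,3-dipolar cycloaddition of a diazo compound to an alkyne.

Partner A is `C[C:2](C)=[N+:1]=[N-:8]`, which bears N1, C2 and N8, and partner B is `[CH:5]#[C:3]CC(=O)OC`, which bears C3 and C5.

What can be read off the drawing before anything is estimated? In partner B the triple bond joins C3 to C5, and C5 carries a hydrogen at the end of the chain. C3 carries a methylene group, and that methylene carries the ester group. Two bonds form, C2-C5 and N8-C3. The ring of the product has five atoms.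

What would a reader of these structures have to assume? The forecaster reasoned that an ester group that far from the triple bond should exert only a mild inductive pull, and that the alkyne should behave as essentially unactivated. The two methyl groups on C2 should raise the barrier somewhat, and the alkyne and the diazo unit would have to distort on the way up. The forecaster judged that C2-C5 should be the shorter contact at the saddle point, with C2 attacking the open terminal carbon, and that N8-C3 should be the longer one. The forecaster argued that forming the five-membered ring should release energy and pull the saddle point toward the reactants, so the transition state should lie early. The forecaster concluded with a figure for the barrier and a figure for each of the two contacts.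

Each of these claims needs its own test, and the first thing to establish is what kind of path connects the two ends. The path has a single stage, and the saddle point on it has a single imaginary frequency of 434i cm-1.

How long are the two contacts there? The optimised structure has a C2-C5 distance of 2.24 Å at the transition state. The forecast of 2.25 Å for C2-C5 came out 0.01 Å too long, which counts as a hit. Turning to the second contact, the same structure has an N8-C3 distance of 2.39 Å, and the forecast of 2.55 Å for N8-C3 came out 0.16 Å too long.

A distance means little without a yardstick, so what do these bonds measure once the ring is closed? The calculation gives a C2-C5 distance of 1.50 Å at the product end of the path and an N8-C3 distance of 1.44 Å.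

Distances still leave open how much bonding exists at the saddle point, and that calls for a second measure. The bond orders are of Wiberg's kind, in the IAO basis and the charges are IAO charges, at B3LYP-D3(BJ)/def2-SVP. The two new bonds have a C2-C5 bond order of 0.28 at the transition state and an N8-C3 bond order of 0.21. Set against their whole change, C2-C5 stands at 28% of its change in bond order, and N8-C3 stands at 20% of its change in bond order. On average the two forming bonds stand at 24% of their change in bond order, with a synchronicity of 0.83 at the transition state. The bonds of the two partners belong in the same account, and the saddle point has a C2-N1 bond order of 1.29 at the transition state, a C5-C3 bond order of 2.59 and an N1-N8 bond order of 2.28. The blind forecast that the transition state would be early holds: the transition state is early.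

Has any charge passed between the molecules by this point? Partner A has given up 0.12 e of charge at the transition state, and partner B has taken up 0.12 e of charge at the transition state.

That leaves the energies, and a sceptic wants their terms fixed beforehand. Energies are given in electronic energy at ωB97M-V/def2-TZVP//B3LYP-D3(BJ)/def2-SVP in the gas phase and a barrier is counted from the complex of the two partners, unless something else is named. What is the whole step worth? The calculation arrives at a reaction energy of -55.6 kcal/mol in electronic energy between the minima at the two ends of the path at ωB97M-V/def2-TZVP//B3LYP-D3(BJ)/def2-SVP in the gas phase.

How high is the climb, and how much does the answer depend on the method used to compute it? In the calculation, keeping the structures of the saddle point and of the minima on both sides as B3LYP-D3(BJ)/def2-SVP gave them, the barrier in electronic energy above the complex of the two partners in the gas phase is 16.7 kcal/mol at B3LYP-D3(BJ)/def2-SVP, 17.9 kcal/mol at M06-2X/6-311+G(d,p), 17.9 kcal/mol at M06-2X/6-31G(d), 14.6 kcal/mol at PBE0-D3(BJ)/def2-TZVP and 17.1 kcal/mol at ωB97M-V/def2-TZVP. The blind forecast of 14.0 kcal/mol for the barrier in electronic energy above the complex of the two partners at ωB97M-V/def2-TZVP//B3LYP-D3(BJ)/def2-SVP in the gas phase came out 3.1 kcal/mol too low.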